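The forecaster could see the two structures, the bonds that change, the level, the medium and the question asked; it could see no number of the calculation. The reaction as drawn is `F/[CH:3]=[CH:2]/[CH:4]=[CH2:9].c1coc([CH:5]=[O:6])n1>>F[C@H:3]1[CH:2]=[CH:4][CH2:9][O:6][C@H:5]1c1ncco1`. The step drawn here, read from left to right, is a hetero-Diels-Alder reaction of a diene with a heterodienophile. Partner A is `[CH2:9]=[CH:4]/[CH:2]=[CH:3]/F`, which bears C2, C3, C4 and C9, and partner B is `[O:6]=[CH:5]c1ncco1`, which bears C5 and O6.

The chain of partner A runs C3, C2, C4, C9, with double bonds between C3 and C2 and between C4 and C9, and a fluorine atom is bonded to C3. Partner B carries an aldehyde group, whose carbon C5 is bonded to the oxazole ring and double-bonded to O6. Two bonds form, C3-C5 and C9-O6. The carbon-oxygen double bond C5-O6 drops to a single bond, C3-C2 and C4-C9 each drop to a single bond, and C2-C4 rises to a double bond. The product is a six-membered ring of C3, C2, C4, C9, O6 and C5, with its one double bond between C2 and C4, the fluorine still on C3 and the oxazole ring still on C5.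

The forecaster reasoned that an aldehyde would be a poor partner here without a Lewis acid. The forecaster argued that the oxazole ring would help by polarizing the carbonyl. The forecaster thought that the fluorine on C3 would withdraw density inductively from the very carbon due to attack C5. Donation from its lone pair should push density toward C9 as the carbon due to bond to O6. The forecaster judged that pairing to be the less favorable regiochemistry and expected a somewhat elevated free energy barrier once the cost of bringing two molecules together was included.

The forecaster expected carbon-carbon bonding to lead, with C5 as the electrophilic site. C9-O6 should lag and be noticeably longer, with oxygen as the donor end of the carbonyl. The forecaster argued that fluorine would add to this by steering density to C9, a carbon that would resist pairing with oxygen. Substantial bonding at one end and little at the other should leave the transition state central along the path, neither clearly early nor late.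

How high is the barrier? Unless something else is named, an energy here is a free energy (harmonic, 1 atm) at ωB97M-V/def2-TZVP on geometries from B3LYP-D3(BJ)/def2-SVP in the gas phase and a barrier is counted from the separated molecules. As a first figure the two molecules face a barrier that comes to 19.3 kcal/mol in electronic energy above the separated molecules at B3LYP-D3(BJ)/def2-SVP in the gas phase. The step itself carries a barrier that comes to 39.4 kcal/mol in free energy (harmonic, 1 atm) above the separated molecules at ωB97M-V/def2-TZVP//B3LYP-D3(BJ)/def2-SVP in the gas phase. The blind forecast of 32.0 kcal/mol for the barrier in free energy (harmonic, 1 atm) above the separated molecules at ωB97M-V/def2-TZVP//B3LYP-D3(BJ)/def2-SVP in the gas phase came out 7.4 kcal/mol too low. Across the step as a whole the calculation records a reaction energy of -7.8 kcal/mol in free energy (harmonic, 1 atm) between the separate, relaxed molecules of the two sides at ωB97M-V/def2-TZVP//B3LYP-D3(BJ)/def2-SVP in the gas phase.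

Geometry comes next, at the endo transition state, where the reacting atoms form a ring of six atoms. The optimised structure has C3-C5 measuring 2.10 Å at the transition state. The forecast of 2.05 Å for C3-C5 came out 0.05 Å too short, which counts as a hit. For the carbon-oxygen bond the calculation shows C9-O6 measuring 1.95 Å. The forecast of 2.35 Å for C9-O6 came out 0.40 Å too long. The path closes with C3-C5 measuring 1.54 Å at the product end of the path and C9-O6 measuring 1.42 Å.

The motion across the barrier is a single mode, with a single imaginary frequency of 539i cm-1. C3-C5 makes up 52% of the stretching of the two forming bonds in the imaginary mode, and C9-O6 makes up 48% of the stretching of the two forming bonds in the imaginary mode.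

What does it cost to bring the partners into this shape? On the cost of distortion, the electronic distortion energy of partner B at B3LYP-D3(BJ)/def2-SVP in the gas phase, 11.4 kcal/mol, is smaller than that of partner A, 27.5 kcal/mol. The distorted pair, once brought into contact, holds an electronic interaction energy of -19.7 kcal/mol between the two distorted partners at the transition state at B3LYP-D3(BJ)/def2-SVP in the gas phase.

Orbitals and charge describe that contact. Charges are IAO charges and bond orders are Wiberg bond orders in the IAO basis, at B3LYP-D3(BJ)/def2-SVP. On the frontier orbitals, the gap from the HOMO of partner B to the LUMO of partner A at B3LYP-D3(BJ)/def2-SVP, 6.6 eV, is larger than the gap from the HOMO of partner A to the LUMO of partner B at B3LYP-D3(BJ)/def2-SVP, 4.2 eV. As for charge, partner A has given up 0.24 e of charge at the transition state, and partner B has taken up 0.24 e of charge at the transition state.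

How far have the bonds come? The bond order of C3-C5 at the transition state, 0.40, and that of C9-O6, 0.41, are about the same. The forecast that carbon-carbon bonding would lead, with C9-O6 lagging, does not hold. Inside partner A the transition state has a bond order of 1.44 for C2-C4 at the transition state, a bond order of 1.36 for C3-C2 and a bond order of 1.43 for C4-C9. In partner B the carbonyl shows a bond order of 1.40 for C5-O6. Along the path C9-O6 and C3-C5 change together, and the path runs in one stage. The two forming bonds have made 43% of their change in bond order on average at the transition state. The blind forecast that the transition state would be central holds: the saddle point is central.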